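A: Look first at the substrate, `[C:6](CSc1sc(nn1)-c1ncc([N+]([O-])=O)n1C)#[CH:8]`. Its terminal alkyne has C8 bearing only hydrogen, and C6 bearing a methylene group that is bonded to sulfur. The cyclohexyl azide is `C1(CCCCC1)[N:3]=[N+:4]=[N-:2]`. N3 carries the cyclohexyl ring, N4 is the central nitrogen, and N2 is the terminal one.

B: And what is made from them?

A: The product is `C1CCC(CC1)[n:3]1[n:4][n:2][c:6]([cH:8]1)CSc1sc(nn1)-c1n(c([N+](=O)[O-])cn1)C`. The reaction is a cycloaddition of an azide to a terminal alkyne that gives the 1,4-triazole. Two bonds form, C8-N3 and C6-N2.

B: What would one expect from the structures?

A: The forecaster judged the alkyne to be essentially unactivated. It reasoned that the methylene group would keep the sulfur and the rings away from the triple bond. The rings should then have little direct effect on the barrier. The barrier should come mainly from bending the azide and the alkyne out of their linear shapes. The forecaster expected a height like that of a simple alkyl azide adding to an unactivated terminal alkyne.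

B: And the shape of the transition state?

A: The forecaster thought C6 the more encumbered carbon and C8 the open one. It expected C8-N3 to be somewhat more advanced than C6-N2.

B: Now the transition state itself. How long are those two bonds?

A: C8-N3 in the transition state, 2.11 Å, is shorter than C6-N2, 2.19 Å. The blind guess of 2.12 Å for C8-N3 in the transition structure lay 0.01 Å too long. The forecast of 2.20 Å for C6-N2 turned out 0.01 Å too long.

B: And in the product?

A: Beside those stand C8-N3 measuring 1.35 Å at the product end and C6-N2 measuring 1.36 Å in the path's last minimum.

B: How much bonding do the two new contacts carry at the transition state?

A: Charges and Wiberg bond orders were taken from GFN2-xTB. The calculation gives a bond order of 0.27 for C8-N3 in the transition state and a bond order of 0.25 for C6-N2.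

B: What about the alkyne and the azide themselves?

A: Their bonds show a bond order of 2.58 for C8-C6, a bond order of 1.47 for N3-N4 and a bond order of 2.09 for N4-N2.

B: How high is the barrier?

A: Structures and energies come from the neural network potential OrbMol v2. The potential was fitted to ωB97M-V with def2-TZVPD. A small network taught on similar steps at the potential's target DFT level corrected both geometries and energies. Gas-phase electronic energy is meant, counted from the separate molecules. For this step the calculation arrives at a barrier of 20.3 kcal/mol. The blind forecast of 19.0 kcal/mol for the barrier lay 1.3 kcal/mol too low. The path began from a single initial conformer.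

B: And the energy of the product side?

A: The step carries a reaction energy that comes to -75.5 kcal/mol between the separated, relaxed molecules of the two sides.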